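Bonds to make and break, read off `C[N-:5][N+:9]#[C:6]C(F)(F)F.COC[C:7]#[CH:8]>>COC[c:7]1[c:6](C(F)(F)F)[n:9][n:5](C)[cH:8]1`: C6-C7 and N5-C8 are the two new bonds, and the remaining changes are changes of bond order within bonds already present.

The step drawn here, read from left to right, is a 1,3-dipolar cycloaddition of a nitrile imine to an alkyne.

Start with the nitrile imine, `C[N-:5][N+:9]#[C:6]C(F)(F)F`. C6 carries the trifluoromethyl group and is joined to N9 by a triple bond. N9 has a formal positive charge and a single bond to N5. N5 has a formal negative charge and carries a methyl group. C6 and N5 are the two ends of this three-atom unit, and they are the atoms of the dipole that take up new bonds.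

Now the alkyne, `COC[C:7]#[CH:8]`. Its triple bond is C7-C8. C8 is the terminal carbon and carries one hydrogen. C7 carries the methoxymethyl group, a methylene joined through oxygen to a methyl group. Neither the ether oxygen nor the fluorines appear among the bonds that change.

The pairing as drawn: C7, the carbon with the methoxymethyl group, bonds to C6, the carbon with the trifluoromethyl group, and the terminal C8 bonds to N5. At the saddle point the reacting atoms form a ring of five atoms.

New in the product, `COC[c:7]1[c:6](C(F)(F)F)[n:9][n:5](C)[cH:8]1`, is a five-membered ring with two adjacent nitrogens. N5 now bears its methyl group, N9 and C8; C8 keeps its hydrogen; C6 bears the trifluoromethyl group, N9 and C7; C7 bears the methoxymethyl group, C6 and C8. In a Kekulé drawing C6-N9 and C7-C8 are double bonds, and the formal charges on N5 and N9 are gone.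

On geometries from B3LYP-D3(BJ)/def2-SVP throughout: electronic energies in the gas phase, with barriers from the separated molecules. Between M06-2X/def2-TZVP and ωB97M-V/def2-TZVP this step's barrier moves by -1.6 kcal/mol: from 8.8 kcal/mol to 7.2 kcal/mol. That move has a median of -1.5 kcal/mol in its class (103 steps computed alike) and runs from -2.1 kcal/mol to -1.1 kcal/mol in eight of ten: this step lies inside that span. For a next step of this class computed alike: add the class's median to the barrier at M06-2X/def2-TZVP and allow for 0.6 kcal/mol: in eight of ten or more of these steps the sum lay that near the barrier at ωB97M-V/def2-TZVP. On this step itself 8.8 kcal/mol with the median added gives 7.3 kcal/mol, 0.1 kcal/mol from the 7.2 kcal/mol at ωB97M-V/def2-TZVP: within that allowance; taken as it is, the barrier at M06-2X/def2-TZVP misses that at ωB97M-V/def2-TZVP by 1.6 kcal/mol; this step is one of the 103 steps counted.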